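The bonds to be made and broken can be read from the reaction `C[C:7]1=[C:5](c2ccoc2)[CH2:9][C:6](=[O:1])[CH2:3]1>>C[C:7]([C:5](c1ccoc1)=[CH2:9])=[CH2:3].[C-:6]#[O+:1]`. C9-C6 and C3-C6 break, which frees C6 and O1 from the ring. The other four changes are changes of order between atoms that stay bonded: C9-C5 and C7-C3 each rise to a double bond, C5-C7 drops to a single bond, and C6-O1 rises to a triple bond. As drawn, from left to right, this step is a cheletropic loss of carbon monoxide from a cyclic ketone to a diene.

The starting ketone `C[C:7]1=[C:5](c2ccoc2)[CH2:9][C:6](=[O:1])[CH2:3]1` has a five-membered ring made up of C7, C5, C9, C6 and C3. C6 carries O1 and stands between the two methylene carbons C9 and C3, while C5-C7 is the double bond of the ring, with a furan ring on C5 and a methyl group on C7. On the other side of the reaction, the diene `[CH2:3]=[C:7](C)[C:5](=[CH2:9])c1ccoc1` has C9 and C3 as methylene ends on C5 and C7, and `[C-:6]#[O+:1]` is the small molecule made of C6 and O1. The saddle point between these two sides and the minima on both sides were optimised at B3LYP-D3(BJ)/def2-SVP; every other level named below is a single point on those geometries. How far does the barrier of this one saddle point differ from level to level? Which way does each shift go? And how far apart do the two sides of the reaction lie at each level? Throughout, energies are given in electronic energy at B3LYP-D3(BJ)/def2-SVP in the gas phase, unless something else is named, and a barrier is counted from the reactant at its lowest located minimum.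

The shifts come before the barriers themselves. Take a new basis set on the same functional: going from B3LYP-D3(BJ)/def2-SVP to B3LYP-D3(BJ)/def2-TZVP//B3LYP-D3(BJ)/def2-SVP, in electronic energy in the gas phase, lowers the barrier, counted from the reactant at its lowest located minimum, by 3.6 kcal/mol. Both functional and basis set are replaced in the next case: going from B3LYP-D3(BJ)/def2-SVP to M06-2X/6-31G(d)//B3LYP-D3(BJ)/def2-SVP, in electronic energy in the gas phase, moves the barrier, counted from the reactant at its lowest located minimum, by 0.9 kcal/mol, which counts as about the same. With the basis set kept and a new functional in place, going from B3LYP-D3(BJ)/def2-SVP to PBE0-D3(BJ)/def2-SVP//B3LYP-D3(BJ)/def2-SVP, in electronic energy in the gas phase, raises the barrier, counted from the reactant at its lowest located minimum, by 7.3 kcal/mol. A further replacement of functional and basis set completes the series: going from B3LYP-D3(BJ)/def2-SVP to ωB97M-V/def2-TZVP//B3LYP-D3(BJ)/def2-SVP, in electronic energy in the gas phase, raises the barrier, counted from the reactant at its lowest located minimum, by 1.7 kcal/mol.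

How high is the barrier itself at each level? In the calculation, on the geometries optimised at B3LYP-D3(BJ)/def2-SVP, the saddle point's and those of the minima on both sides, the barrier in electronic energy above the reactant at its lowest located minimum in the gas phase comes to 57.1 kcal/mol at B3LYP-D3(BJ)/def2-SVP, 53.5 kcal/mol at B3LYP-D3(BJ)/def2-TZVP, 58.1 kcal/mol at M06-2X/6-31G(d), 64.4 kcal/mol at PBE0-D3(BJ)/def2-SVP and 58.8 kcal/mol at ωB97M-V/def2-TZVP.

Now the two sides of the reaction, in the same order of levels. The series opens with a 34.4 kcal/mol reaction energy in electronic energy between the separate, relaxed molecules of the two sides at B3LYP-D3(BJ)/def2-SVP in the gas phase. Next comes a 27.7 kcal/mol reaction energy in electronic energy between the separate, relaxed molecules of the two sides at B3LYP-D3(BJ)/def2-TZVP//B3LYP-D3(BJ)/def2-SVP in the gas phase. The calculation also yields a 32.1 kcal/mol reaction energy in electronic energy between the separate, relaxed molecules of the two sides at M06-2X/6-31G(d)//B3LYP-D3(BJ)/def2-SVP in the gas phase. Then stands a 44.9 kcal/mol reaction energy in electronic energy between the separate, relaxed molecules of the two sides at PBE0-D3(BJ)/def2-SVP//B3LYP-D3(BJ)/def2-SVP in the gas phase. The series closes with a 27.8 kcal/mol reaction energy in electronic energy between the separate, relaxed molecules of the two sides at ωB97M-V/def2-TZVP//B3LYP-D3(BJ)/def2-SVP in the gas phase.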